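Which bonds have to be made and broken in `FC[C:7](CF)=[O+:8][O-:4].C[OH:5]>>C[O:5][C:7](CF)(CF)[O:8][OH:4]`, and what stands on each side of the step? The step drawn here, read from left to right, is an addition of the O-H bond of a single water or alcohol molecule across a carbonyl oxide, computed in the gas phase. C7-O5 forms and O4-H5 forms, O5-H5 breaks, and C7-O8 drops to a single bond. Two molecules stand on the reactant side. In the carbonyl oxide `[O-:4][O+:8]=[C:7](CF)CF`, the carbon C7 is doubly bonded to O8, which carries a positive formal charge, and O4 at the end of the chain carries a negative one. C7 also bears two fluoromethyl groups, each with one fluorine on its methylene carbon. The alcohol `C[OH:5]` is methanol, in which O5 bears H5 and a methyl group. One molecule stands on the product side: `C[O:5][C:7](CF)(CF)[O:8][OH:4]`, which has no formal charges. Its carbon C7 has four bonded neighbours where the carbonyl oxide has three, and it is now a saturated centre. O5 is there a methoxy oxygen on C7, and O8 and O4 with H5 make up a hydroperoxy group on the same carbon.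

The level is B3LYP-D3(BJ)/def2-SVP in the gas phase, for geometries and harmonic frequencies too; both reaction energies are taken between the separate, relaxed molecules of the two sides, the reactant side's energy being taken off the product side's; in this class two molecules become one; 298.15 K, every species an ideal gas at 1 atm. A correction of +16.2 kcal/mol leads from this step's reaction energy of -49.2 kcal/mol in electronic energy to -33.0 kcal/mol in free energy. +13.4 kcal/mol is the entropy term by itself: two freely moving molecules have become one, which trades translation and rotation for vibration; the rest of the correction, +2.8 kcal/mol, is zero-point energy and thermal enthalpy. Leaving the class aside and counting all 22,021 computed steps in which two molecules become one, none larger than 28 non-hydrogen atoms, the corrections centre on a median of +18.1 kcal/mol, with four in five between +16.1 kcal/mol and +19.7 kcal/mol; a step of an unknown class can go by this: add 18.1 kcal/mol to its electronic reaction energy, give or take 2.0 kcal/mol. That count is mostly of cycloadditions, though, and a whole class of any kind can lie outside its margin, often at about 15 kcal/mol. In this class by itself 95 steps are counted: a median correction of +15.4 kcal/mol, with four in five from +13.6 kcal/mol to +16.6 kcal/mol; this step's own correction lies inside that range. For a further step of the class: add 15.4 kcal/mol to its electronic reaction energy to obtain the one in free energy; margin 1.8 kcal/mol, that range's farthest reach from its median; such a margin covers the correction alone and says nothing of how accurate either reaction energy is. For this step the coarser estimate is -31.1 kcal/mol, the computed value -33.0 kcal/mol: 1.9 kcal/mol away, inside the coarser rule's margin of 2.0 kcal/mol. With the class's median instead, -49.2 kcal/mol plus 15.4 kcal/mol makes -33.8 kcal/mol, 0.8 kcal/mol away from the computed -33.0 kcal/mol, inside the class's margin of 1.8 kcal/mol; the nearer estimate is the class's.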